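`CC(C)O[C:1](=[O:7])[CH:3]=[C:9]=[O:10].FC(F)(F)[C:4]#[CH:5]>>CC(C)O[c:1]1[o:7][c:4](C(F)(F)F)[cH:5][c:9](=[O:10])[cH:3]1`

`CC(C)O[C:1](=[O:7])[CH:3]=[C:9]=[O:10].C[C:4]#[CH:5]>>CC(C)O[c:1]1[o:7][c:4](C)[cH:5][c:9](=[O:10])[cH:3]1`

Taken from left to right as drawn, each of the two reactions is a [4+2] cycloaddition of an alpha-oxoketene with an alkyne to a 4H-pyran-4-one.

In the trifluoromethyl member and the methyl member alike, the left-hand side holds the same alpha-oxoketene: C1 carries the isopropoxy group and the carbonyl oxygen O7 and is bonded to C3, and C3 is doubly bonded to the ketene carbon C9, which carries O10. Beside it stands a terminal alkyne, with a triple bond C4-C5 and the hydrogen on C5. The right-hand side of each reaction is one molecule with a six-membered ring. Its ring atoms run C1, O7, C4, C5, C9, C3, and O10 stands outside the ring on C9. Two bonds are there that the left-hand side has not: O7-C4 and C9-C5, which close the ring. No link between two atoms is gone; the drawing changes the order of others. C1-C3 rises to a double bond. O7-C1 drops to a single bond, and so does C3-C9. C4-C5, triple on the left-hand side, is drawn double on the right-hand side. The one group that is changed stands on C4: a trifluoromethyl group in the trifluoromethyl member, a methyl group in the methyl member. On the left-hand side, C4 is the alkyne carbon that bears this group. On the right-hand side, C4 is the ring carbon bonded to O7 and C5, and the group stands directly on it, an atom whose bonds change.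

Which member has the lower, that is the more negative, reaction energy is said only for differences above 1.0 kcal/mol; the reaction energies compared come from the single level B3LYP-D3(BJ)/def2-SVP, for the gas phase; neither kind of energy has structures of its own: structures and harmonic frequencies are those of B3LYP-D3(BJ)/def2-SVP; for both members the reaction energy is taken between the separate, relaxed molecules of the two sides, right-hand side less left-hand side; free energy is meant at 298.15 K, with each molecule as an ideal gas at 1 atm; two molecules end as one in both reactions: translation and rotation are given up for vibration, a loss of entropy that the free energy counts and the electronic energy does not.

The reaction energies in electronic energy are -51.8 kcal/mol (the trifluoromethyl member) and -49.2 kcal/mol (the methyl member); the two differ by 2.6 kcal/mol, with the trifluoromethyl member the lower.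

The trifluoromethyl member has a reaction energy of -33.9 kcal/mol in free energy, the methyl member one of -30.9 kcal/mol, so that the trifluoromethyl member lies 3.0 kcal/mol lower.

Run the methyl member's reaction forwards and the trifluoromethyl member's backwards, on paper: the energy of that exchange is the methyl member's reaction energy less the trifluoromethyl member's.

The trifluoromethyl member's reaction energy shifts by +17.9 kcal/mol between electronic energy and free energy; the methyl member's shifts by +18.3 kcal/mol; the difference reads +2.6 kcal/mol in electronic energy and +3.0 kcal/mol in free energy and so changes by 0.4 kcal/mol.

In this class, where 335 pairs of 231 reactions are counted, 0.5 kcal/mol is the median size of a difference's change, 18.8 kcal/mol that of a reaction energy's shift; in eight pairs out of ten the change is 1.1 kcal/mol or less; a lower member can be named in electronic energy in 218 pairs: in free energy the same member is lower in 202, the other in none, and the call is too close in 16; this pair is one of the pairs counted for the class.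

Given a further pair from this class, carry the difference in electronic energy over unchanged; eight times out of ten the difference in free energy lies within 1.1 kcal/mol of that; in 202 of the 218 ranked pairs the lower member stays the same; one reaction energy alone shifts by 18.8 kcal/mol in the median, at least double the 0.5 kcal/mol of a difference; what is measured is the change of the kind of energy, not the error of the harmonic treatment.

For this pair the rule is off by 0.4 kcal/mol, a miss within the 1.1 kcal/mol that covers eight pairs in ten; the ranking is the same both times: the trifluoromethyl member lies lower in electronic energy and in free energy.

How often such an estimate holds was counted on some computed cases of the class; for further cases it may hold less often.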